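`C[Si](C)(C)/[CH:3]=[CH:6]/[CH2:9][B:5](Cl)Cl>>C[Si](C)(C)[C@H:3]([CH:6]=[CH2:9])[B:5](Cl)Cl`

`Cl[B:5](Cl)[CH2:9]/[CH:6]=[CH:3]/c1ccccc1>>Cl[B:5](Cl)[C@H:3](c1ccccc1)[CH:6]=[CH2:9]`

The two reactions shown share their class: either one, taken from left to right as drawn, is a 1,3-borotropic shift of an allylboron compound.

The single change between the two structures is the group on C3: the trimethylsilyl member carries a trimethylsilyl group there, the phenyl member a phenyl group. On the left-hand side of either reaction stands a chain of three carbons, with C3 and C6 joined by a double bond and the methylene carbon C9 bearing the boron atom B5 with its two chlorine atoms. On the right-hand side, C3 bears B5 and a hydrogen as well as the changed group, and C6 and C9 form a vinyl group attached to C3. C3 thus has four different substituents on this side, and the drawing gives it one definite configuration. Between the two sides, B5-C3 forms and B5-C9 breaks; C6-C3 drops to a single bond and C9-C6 rises to a double bond. In both members and on both sides, the changed group is bonded directly to C3, an atom whose bonds change. On the left-hand side, C3 stands three bonds from B5; on the right-hand side, the changed group and B5 are neighbours on C3.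

One definition serves both members: right-hand side less left-hand side, taken between the reactant and the product, each at its lowest located minimum; the same structures, those optimised at B3LYP-D3(BJ)/def2-SVP, are used at both levels; the reaction energies compared are electronic ones, for the gas phase; lower means more negative or less positive, and a lower member is named only where the two differ by more than 1.0 kcal/mol.

The trimethylsilyl member has a reaction energy of -1.5 kcal/mol at B3LYP/def2-SVP, the phenyl member one of 8.4 kcal/mol, so that the trimethylsilyl member lies 9.9 kcal/mol lower.

The reaction energies at B3LYP-D3(BJ)/def2-SVP are -5.6 kcal/mol (the trimethylsilyl member) and 6.0 kcal/mol (the phenyl member); the trimethylsilyl member's reaction energy is the lower of the two, by 11.6 kcal/mol.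

The difference, the phenyl member's reaction energy less the trimethylsilyl member's, is itself a reaction energy: that of a formal exchange, the phenyl member's reaction run forwards and the trimethylsilyl member's run backwards.

From B3LYP/def2-SVP to B3LYP-D3(BJ)/def2-SVP, -4.1 kcal/mol is the shift of the trimethylsilyl member's reaction energy and -2.4 kcal/mol that of the phenyl member's: the difference goes from +9.9 kcal/mol to +11.6 kcal/mol, a change of 1.7 kcal/mol.

For this class the count runs over 89 pairs, which draw on 90 reactions: the median sizes are 2.2 kcal/mol for the shift of a reaction energy and 1.5 kcal/mol for the change of a difference; in eight pairs out of ten the change stays at 2.3 kcal/mol or less; of 69 pairs with a lower member at B3LYP/def2-SVP, that member is still the lower at B3LYP-D3(BJ)/def2-SVP in 67, the other one in none, and the call is too close in 2; this pair was itself counted.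

In the case of one more pair from this class, carry the difference at B3LYP/def2-SVP over unchanged; eight times out of ten the difference at B3LYP-D3(BJ)/def2-SVP lies within 2.3 kcal/mol of that; the ranking is kept in 67 of 69 ranked pairs; one reaction energy alone shifts by 2.2 kcal/mol in the median, more than the 1.5 kcal/mol of a difference but short of double; the accuracy of either level is not what these counts test.

Held against that rule, this pair's difference changes by 1.7 kcal/mol, within the rule's 2.3 kcal/mol; the trimethylsilyl member stays the lower member, at B3LYP/def2-SVP and at B3LYP-D3(BJ)/def2-SVP.

How often such an estimate holds was counted on some computed cases of the class; for further cases it may hold less often.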